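I start with what is drawn. The reactant is `C[C:3](=[O:8])[O:5][CH2:9][CH:6]1CCCC1`. An acetate group hangs on a methylene carbon, C9, through the oxygen O5. C9 is joined to C6, a carbon of a five-membered ring. C6 carries two ring carbons, C9 and the hydrogen H6. The carbonyl carbon C3 bears a methyl group, the carbonyl oxygen O8 and the ester oxygen O5.

Now the products: `C[C:3]([OH:8])=[O:5]` and `C1CC[C:6](=[CH2:9])C1`. I read off what must happen. H6-O8 forms. H6-C6 breaks. C9-O5 breaks. C6-C9 rises to a double bond. O5-C3 rises to a double bond. C3-O8 drops to a single bond. I count the reacting atoms round: H6, C6, C9, O5, C3, O8. At the transition state they form a ring of six atoms.

What would one expect from the structures alone? The forecaster reasoned that the ester group brings both the departing oxygen and the base for the hydrogen, so that the step should run within one molecule and in a single stage, with no intermediate expected. The forecaster thought that the substituents on C6 would steady the growing double bond. It reasoned that C9, as a primary methylene carbon, would give weaker support to positive character at the breaking carbon-oxygen bond. The forecaster judged that the exocyclic alkene would cost something toward the product end. From this balance the forecaster guessed its barrier. On timing, the forecaster argued that the alkyl carbon should turn partly positive ahead of the hydrogen transfer, so that C9-O5 would change before H6-C6. The forecaster expected a central transition state.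

Now I walk the path. I fix my terms: the bond orders are of Wiberg's kind, in the IAO basis and the charges are IAO charges. And for energies: unless something else is named, an energy here is an electronic energy at B3LYP-D3(BJ)/def2-SVP in the gas phase, and a barrier is counted from the minimum at the reactant end of the path.

I look at the start of the stretch. Where does H6 stand relative to O8 and C6, and how long is the bond from C9 to the ester oxygen? In the calculation, 1% into the stretch of the path in which the bonds change, the electronic energy at B3LYP-D3(BJ)/def2-SVP in the gas phase stands at 17.9 kcal/mol above the minimum at the reactant end of the path; H6-O8 is 1.77 Å long (bond order 0.05), H6-C6 is 1.08 Å long (0.86), C9-O5 is 1.47 Å long (0.90).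

Next I go to the top of the profile and look at the same three bonds. There, 70% into that stretch the energy stands at 48.2 kcal/mol; H6-O8 is 1.34 Å long (bond order 0.34), H6-C6 is 1.29 Å long (0.47), C9-O5 is 2.00 Å long (0.37). That point is the saddle point: the transition state lies at 70% of the stretch of the path in which the bonds change.

How high is the climb, then? The path's own top corresponds to a barrier of 48.2 kcal/mol in electronic energy above the minimum at the reactant end of the path at B3LYP-D3(BJ)/def2-SVP in the gas phase. A single-point energy on the same geometries yields a barrier of 53.0 kcal/mol in electronic energy above the minimum at the reactant end of the path at ωB97M-V/def2-TZVP//B3LYP-D3(BJ)/def2-SVP in the gas phase.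

I settle accounts one by one. For the height, the blind forecast of 43.0 kcal/mol for the barrier in electronic energy above the minimum at the reactant end of the path at B3LYP-D3(BJ)/def2-SVP in the gas phase lies 5.2 kcal/mol under the calculated value. The blind forecast that the path would run in one stage holds: the path has a single stage. As for the place of the saddle point, the forecast that the transition state would be central holds: judged by how far the bond changes have come, the transition state is central. On the sequence of the two breaking bonds: the forecast that C9-O5 would change before H6-C6 along the path has the numbers leaning its way: they put C9-O5 ahead at the saddle point, though not by enough on every measure for a firm call.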